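A ketone, a pyridine ring and a silyl group meet at the carbon next to the carbonyl in the reaction as drawn: `C[C:9](=[O:4])[C@@H:1](c1ccncc1)[SiH:6](C)C>>C/[C:9]([O:4][SiH:6](C)C)=[CH:1]/c1ccncc1`. The step drawn here, read from left to right, is a 1,3-shift of a silyl group from carbon to oxygen. In the reactant, `C[C:9](=[O:4])[C@@H:1](c1ccncc1)[SiH:6](C)C`, C1 is a stereocentre and carries one hydrogen, the pyridine ring and the silyl group. Its neighbour C9 is the carbonyl carbon of the ketone, with O4 doubly bonded to it and a methyl group as its third substituent. The silicon atom Si6 bears one hydrogen and two methyl groups besides its bond to C1, and it keeps all three of these substituents in the product. The pyridine ring is joined to C1 through the ring carbon opposite the ring nitrogen, and none of the bonds that change lies in that ring. Both molecules are neutral as drawn. The reacting atoms make up a chain in the reactant, running from O4 through C9 and C1 to Si6, with O4 and Si6 at its two ends. Four bonds change along this chain and between its ends. Si6-C1 breaks and Si6-O4 forms. C9-O4 drops to a single bond, and C1-C9 rises to a double bond. The product, `C/[C:9](=[CH:1]/c1ccncc1)[O:4][SiH:6](C)C`, has a new carbon-carbon double bond and a new link from C9 through O4 to silicon. C1 now bears only its hydrogen and the pyridine ring beside that double bond, and C9 bears the methyl group and O4. The double bond is drawn with the methyl group and the pyridine ring on opposite sides. Barriers from the reactant at its lowest located minimum, in electronic energy, in the gas phase, on geometries optimised at B3LYP-D3(BJ)/def2-SVP. Between B3LYP/def2-SVP and B3LYP-D3(BJ)/def2-SVP this step's barrier moves by +0.3 kcal/mol: from 33.5 kcal/mol to 33.8 kcal/mol. The class's own record, 83 steps computed alike: a median move of +1.0 kcal/mol, eight of ten from +0.1 kcal/mol to +1.7 kcal/mol: this step lies inside that span. For a next step of this class computed alike: add the class's median to the barrier at B3LYP/def2-SVP and allow for 0.9 kcal/mol: in eight of ten or more of these steps the sum lay that near the barrier at B3LYP-D3(BJ)/def2-SVP. For this step the sum is 34.5 kcal/mol and the barrier at B3LYP-D3(BJ)/def2-SVP 33.8 kcal/mol: 0.7 kcal/mol apart, within the allowance; without the median added the miss is 0.3 kcal/mol; this step is itself among the 83 steps counted.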